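Take a good look at the two partners, class, and start with what sits on or next to the reacting atoms. Here is the reaction as drawn: `C[C:5]1=[N+:2]([O-:7])CCC1.C/[CH:8]=[CH:3]\OC(F)(F)F>>C[C@:5]12CCC[N:2]1[O:7][C@@H:3](OC(F)(F)F)[C@H:8]2C`. On the left you have a five-membered ring that holds C5 and N2 side by side, joined by a double bond. C5 carries a methyl group. N2 carries the formal positive charge and is bonded to O7, which carries the formal negative charge. The other three ring atoms are methylene groups. On the right you have an alkene, C8 double bonded to C3. C8 bears a methyl group and one hydrogen. C3 bears one hydrogen and an oxygen, and that oxygen leads on to a trifluoromethyl group.

As drawn, from left to right, this step is a 1,3-dipolar cycloaddition of a nitrone to an alkene.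

Now read across the arrow. Two bonds form, C5-C8 and O7-C3. You can see how the atoms pair up: the two carbons that bear methyl groups become neighbours, and O7 finds its new partner in C3, the carbon that already bears an oxygen. As drawn, C5-N2 drops to a single bond, and C8-C3 drops to a single bond. In the product, C5 has four single bonds: to its methyl group, to a ring methylene, to N2 and to C8. C3 now holds two oxygen atoms. The atoms C5, C8, C3, O7 and N2 make up a new five-membered ring, and it shares C5-N2 with the old ring.

That is what the drawing gives you, so now follow the path. For the numbers to come, the level is B3LYP-D3(BJ)/def2-SVP in the gas phase, the energies are given in electronic energy and a barrier is counted from the complex of the two partners, unless something else is named. Also, the charges are IAO charges and the bond orders are of Wiberg's kind, in the IAO basis. The path has a single stage.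

Begin with the atom pairs of the two new bonds, C5 with C8 and O7 with C3. At 23% of the stretch of the path in which the bonds change, the electronic energy at B3LYP-D3(BJ)/def2-SVP in the gas phase is 14.6 kcal/mol above the complex of the two partners, with C5-C8 at 2.48 Å (bond order 0.14), O7-C3 at 2.23 Å (0.17).

Where does the transition state lie? The transition state is reached at 46% of the stretch of the path in which the bonds change.

How high is it? The calculation gives a barrier of 19.9 kcal/mol in electronic energy above the complex of the two partners at B3LYP-D3(BJ)/def2-SVP in the gas phase. Beside it you can set a barrier of 22.6 kcal/mol in electronic energy above the complex of the two partners at ωB97M-V/def2-TZVP//B3LYP-D3(BJ)/def2-SVP in the gas phase.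

How far have the two forming bonds come at that point? Early or late is judged here by the bond orders: on average the two forming bonds have come 39% of their way at the transition state (early under 40%, late over 60%), which makes it early; the place on the way, in per cent of the stretch, is a second measure.

Now cross the barrier. Look once more at C5-C8 and O7-C3. At 98% of the stretch of the path in which the bonds change, the electronic energy at B3LYP-D3(BJ)/def2-SVP in the gas phase is 12.0 kcal/mol below the complex of the two partners, with C5-C8 at 1.67 Å (bond order 0.91), O7-C3 at 1.46 Å (0.95).

The path goes on beyond the point at 98% of that stretch: the energy there is still 9.2 kcal/mol above the minimum at the product end of the path. The calculation arrives at a reaction energy of -21.2 kcal/mol in electronic energy between the minima at the two ends of the path at B3LYP-D3(BJ)/def2-SVP in the gas phase.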